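Through what sequence of bond changes, and over what barrier, does the step `C[C@@H:3]([OH:1])[C@@H:5](N)[C:8]#N>>C/[CH:3]=[CH:5]/N.N#[C:8][OH:1]` run?

C3 carries a methyl group and the hydroxyl oxygen O1, and the neighbouring C5 carries an amino group and the cyano carbon C8. Comparing the two sides, O1-C8 forms, C5-C8 breaks, C3-O1 breaks and C3-C5 rises to a double bond. At the transition state O1, C3, C5 and C8 form a ring of four atoms. The two products are thus an alkene bearing the amino group on C5 and a small molecule in which C8 keeps its nitrile nitrogen and gains O1.

The forecaster reasoned that no reagent would assist and that the four atoms would have to do everything in one cyclic array. It judged that the hydroxyl oxygen would be a poor nucleophile without deprotonation and that the nitrile carbon would be a weak electrophile. Nothing should bring the barrier below the level usual for four-centre steps of this kind. The forecaster reasoned that the amino group on C5 would push electron density toward C5 as C5-C8 stretched, so that C5-C8 should change before C3-O1. Loss of oxygen from C3 would leave an electron-poor carbon, so C3-O1 should wait until C8 had largely moved onto O1. The forecaster pictured two stages, transfer of C8 from C5 to O1 and then release of O1 from C3. The transition state should sit near the middle of the path with C8 caught in transfer and C3-O1 still intact.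

Now to the calculation. Unless something else is named, an energy here is an electronic energy at B3LYP-D3(BJ)/def2-SVP in the gas phase, and a barrier is counted from the minimum at the reactant end of the path. The charges are IAO charges and the bond orders are of Wiberg's kind, in the IAO basis. Look at the atoms O1, C8, C5 and C3: 1% into the stretch of the path in which the bonds change, the electronic energy at B3LYP-D3(BJ)/def2-SVP in the gas phase stands at 23.5 kcal/mol above the minimum at the reactant end of the path; O1-C8 is 2.04 Å long (bond order 0.10), C5-C8 is 1.49 Å long (0.99), C3-O1 is 1.47 Å long (0.93).

Where does the transition state lie? The transition state comes at 44% of the stretch of the path in which the bonds change. The blind forecast that the transition state would be central holds: judged by how far the bond changes have come at the transition state, 47% on average (under 40% early, over 60% late), the transition state is central; the per cent of the stretch says where it lies on the way, which is another measure.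

How high is the transition state? The calculation gives a barrier in electronic energy above the minimum at the reactant end of the path at ωB97M-V/def2-TZVP//B3LYP-D3(BJ)/def2-SVP in the gas phase that comes to 82.2 kcal/mol. Beside it stands a barrier in electronic energy above the minimum at the reactant end of the path at B3LYP-D3(BJ)/def2-SVP in the gas phase that comes to 75.5 kcal/mol. The blind forecast of 55.0 kcal/mol for the barrier in electronic energy above the minimum at the reactant end of the path at B3LYP-D3(BJ)/def2-SVP in the gas phase lies 20.5 kcal/mol under the calculated value.

In what order do the bonds change? Along the path O1-C8 and C3-O1 change together, and along the path C5-C8 lags behind O1-C8. O1-C8 is half changed at 38% of the stretch of the path in which the bonds change, C3-O1 is half changed at 41% of that stretch, and C5-C8 is half changed at 67% of that stretch. At the transition state, O1-C8 is further along than C5-C8, and at the transition state, C3-O1 is further along than C5-C8. As to the sequence, the blind forecast that C5-C8 would change before C3-O1 along the path does not hold: along the path C3-O1 changes before C5-C8. The forecast that the path would run in two stages does not hold: along the path the bonds change in one stage.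

Look again at C8 and its two neighbours, O1 and C5: 76% into the stretch of the path in which the bonds change, the electronic energy at B3LYP-D3(BJ)/def2-SVP in the gas phase stands at 58.8 kcal/mol above the minimum at the reactant end of the path; O1-C8 is 1.35 Å long (bond order 1.03), C5-C8 is 1.91 Å long (0.37), C3-O1 is 2.31 Å long (0.07). At 76% of that stretch the path is not yet at its end: the energy there lies 34.9 kcal/mol above the minimum at the product end of the path. The calculation gives a reaction energy of 23.9 kcal/mol in electronic energy between the minima at the two ends of the path at B3LYP-D3(BJ)/def2-SVP in the gas phase.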